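`C1[C:3](C)(CCS(=O)(=O)C1)[C:2](=[O:5])[N:1]1[CH2:6]C[C@@](c2ccc(C(C(F)(F)F)(F)C(F)(F)F)cc2)([CH2:4]1)S(=O)(c1ccc(cc1)F)=O`

Next to C2-N1 I see a carbonyl at one end and a ring nitrogen at the other. `C1[C:3](C)(CCS(=O)(=O)C1)[C:2](=[O:5])[N:1]1[CH2:6]C[C@@](c2ccc(C(C(F)(F)F)(F)C(F)(F)F)cc2)([CH2:4]1)S(=O)(c1ccc(cc1)F)=O` C2 holds O5 and C3. C3 has no hydrogen. It carries a methyl group and two methylene carbons of the sulfone ring. N1 holds C4 and C6, both methylene carbons of one saturated ring. C4 is bonded to a ring carbon that bears an aryl group and a sulfonyl group. The sulfonyl group ends in a fluorophenyl ring. One further methylene links C6 to that same ring carbon. The moving part is C2-N1. The motion is a rotation around the bond from carbon to nitrogen in a tertiary amide. I want numbers I can trace. OrbMol v2 (a neural network potential) supplied both geometries and energies. I also need a way to tell the two forms apart. At the outset C6 stands on the side of O5, and at the finish C4 does.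

The forecaster began with the ring nitrogen, a strong donor into the carbonyl, and that alone pointed to a tall barrier in the gas phase. Then it saw two features that would bring the barrier down. The fully substituted C3 made the acyl group resemble a tert-butyl group, and in the planar start the ring methylene opposite O5 was pressed against it, a strain that the twisted saddle relieved. The sulfonyl and aryl carbon next to C4 drew electron density through the bonds and weakened the donation a little, while the remote sulfone counted for little. The forecaster judged the two rotamers about equal in energy, as the bulky substituent lay beyond the ring methylene. It reasoned that at the saddle the nitrogen lost its donation and pyramidalised, leaving the axis stretched to a near single bond, helped a little by the crowded acyl carbon.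

Now I open the calculation and go atom by atom. The potential stands in for ωB97M-V/def2-TZVPD. I read the torsions before any length. At the outset the torsion angle O5-C2-N1-C6 is about 0°, at the top 54°, at the finish about -175°. The dihedral angle O5-C2-N1-C4 is about 180° at the outset, -61° at the top and about -5° at the finish. At the top C6 and C4 straddle the carbonyl plane and lean toward O5. N1 deserves its own look. The total of the bond angles around N1 reads about 330° at the top, against 360° at the outset and 359° at the finish. Now I turn to the lengths. C2-N1 moves from 1.36 Å through 1.44 Å at the top to 1.36 Å. On the axis at the saddle point the forecaster named 1.45 Å, which is 0.01 Å too long. I check the other two bonds at C2 as well. C2-O5 stands at 1.20 Å at the top, against 1.22 Å at the outset and 1.23 Å at the finish. C2-C3 goes from 1.54 Å at the outset to 1.52 Å at the top and to 1.54 Å at the finish. Last, I turn to the energy. Counting starts at the starting form, with gas-phase electronic energy. The computation gives a climb of 12.6 kcal/mol to the saddle point. The barrier rests on one starting conformer. The end minus the start comes to -0.7 kcal/mol, and the two count as level. Just one of the two paths over the top was followed. For the barrier the forecast was 13.5 kcal/mol, 0.9 kcal/mol too high.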